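What changes, atom by atom, when this amine borane meets this imine?

Start from the drawing: `[BH3-:8][NH3+:4].N#CC[N:7]=[CH2:1]>>[BH2:8][NH2:4].N#CC[NH:7][CH3:1]`. The step drawn here, read from left to right, is a transfer of two hydrogens from an amine borane to an imine.

On the left, `[BH3-:8][NH3+:4]` is the amine borane: B8 carries three hydrogens and a formal negative charge, N4 carries three hydrogens and a formal positive charge, and B8 and N4 are bonded to each other. Its partner `[CH2:1]=[N:7]CC#N` is the imine: C1 is a methylene end, double-bonded to N7, and N7 carries a methylene group that bears the cyano group. On the right, `[BH2:8][NH2:4]` has two hydrogens on B8, two on N4, and no formal charges. The other product, `[CH3:1][NH:7]CC#N`, is an amine with a methyl group at C1 and one hydrogen on N7. H4 passes from N4 to N7: H4-N4 breaks and H4-N7 forms. H8 passes from B8 to C1: B8-H8 breaks and H8-C1 forms. C1-N7 drops to a single bond.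

By reaction energy is meant the difference between the separate, relaxed molecules of the two sides; all energies are electronic energies in the gas phase; one set of geometries, optimised at B3LYP-D3(BJ)/def2-SVP, serves both levels. For this step the calculation gives a reaction energy of -36.4 kcal/mol at M06-2X/def2-TZVP and of -34.9 kcal/mol at ωB97M-V/def2-TZVP; the shift is +1.5 kcal/mol. Over 127 counted steps of this class, the median shift is +1.2 kcal/mol and eight of ten fall between +0.8 kcal/mol and +1.6 kcal/mol; this step, one of those counted, lies inside that span. Given a further step of the class, add 1.2 kcal/mol to its reaction energy at M06-2X/def2-TZVP to estimate the one at ωB97M-V/def2-TZVP; 0.4 kcal/mol is the margin, that span's farthest reach from its median; such a margin covers the move from one level to the other and says nothing of the error left at the second. For this step the rule yields -36.4 kcal/mol plus 1.2 kcal/mol, that is -35.2 kcal/mol; at ωB97M-V/def2-TZVP the calculation gives -34.9 kcal/mol; the two values lie 0.3 kcal/mol apart, inside the margin.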